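I start from the drawing and nothing else: `CCO[C:8](CCC/[CH:1]=[CH:4]/[CH:2]=[CH2:3])=[CH2:6]>>CCO[C@@:8]12CCC[C@@H:1]1[CH:4]=[CH:2][CH2:3][CH2:6]2`. As drawn, from left to right, this step is an intramolecular Diels-Alder reaction. The forecaster reasoned that this one step would close two rings at once. I check that against the drawing. The atoms C1, C4, C2 and C3 make up the diene, with its double bonds at C1-C4 and C2-C3. The other double bond is C6-C8. The ethoxy group sits on C8, and C6 is a bare methylene end. Three methylene carbons tie C8 to C1. Two bonds form: C3-C6 and C1-C8. C2-C4 rises to a double bond. C3-C2, C4-C1 and C6-C8 each drop to a single bond. The drawn product holds a five-membered ring fused to a six-membered ring. That much I can read off.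

Now the forecaster's reasoning, which I keep apart from all of that. The forecaster reasoned that the ethoxy group would push electron density toward C6. That end should be the more nucleophilic site and the more open one. The forecaster expected the carbon bearing oxygen to be the harder end to bond, since it would become quaternary. It concluded that C3-C6 should be the shorter forming bond and C1-C8 the longer one. The forecaster pictured a transition state near the middle of the path, with both bonds partly made. On the height of the climb, the forecaster judged the plain diene and the electron-rich double bond to be a mismatched pair. That pairing would do little to lower the barrier. The forecaster assumed that the tether should help and that making a quaternary carbon should cost something.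

I commit to those guesses and open the calculation. The ring fusion at the saddle point is cis, and I take the forming bonds one at a time.

I begin with the bond to the methylene end. The optimised structure has C3-C6 measuring 2.07 Å at the transition state. The forecast of 2.15 Å for C3-C6 is 0.08 Å longer than the calculated value and counts as a hit. The path ends with C3-C6 measuring 1.53 Å at the product end of the path.

Now the tethered bond. The saddle point has C1-C8 measuring 2.39 Å at the transition state. The forecast of 2.45 Å for C1-C8 is 0.06 Å longer than the calculated value and counts as a hit. The path closes with C1-C8 measuring 1.55 Å at the product end of the path.

Lengths are one measure. I want a second one, from the electrons. Bond orders are Wiberg bond orders in the IAO basis and charges are IAO charges, at B3LYP-D3(BJ)/def2-SVP. The forming bonds appear as C3-C6 with a bond order of 0.49 at the transition state and C1-C8 with a bond order of 0.28. Along the diene I read C3-C2 with a bond order of 1.41 and C4-C1 with a bond order of 1.50. The link between those two shows C2-C4 with a bond order of 1.40. The partner double bond shows C6-C8 with a bond order of 1.40.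

I convert the forming bonds to progress. C3-C6 has made 49% of its change in bond order. C1-C8 has made 29% of its change in bond order. On average the two forming bonds stand at 39% of their change in bond order. Where on the path does that put the saddle point? The blind forecast that the transition state would be central does not hold: the saddle point is early.

I also look at the motion across the saddle. The structure carries a single imaginary frequency of 506i cm-1. Of the stretching of the two forming bonds in the imaginary mode, C3-C6 makes up 68%. The path runs in one stage.

Energy is the remaining question. Energies are given in free energy (harmonic, 1 atm) at ωB97M-V/def2-TZVP//B3LYP-D3(BJ)/def2-SVP in the gas phase and a barrier is counted from the reactant at its lowest located minimum, unless something else is named. Overall the step has a reaction energy that comes to -26.1 kcal/mol between the reactant and the product, each at its lowest located minimum, in free energy (harmonic, 1 atm) at ωB97M-V/def2-TZVP//B3LYP-D3(BJ)/def2-SVP in the gas phase. For the climb, the calculation gives a barrier that comes to 36.4 kcal/mol above the reactant at its lowest located minimum, in free energy (harmonic, 1 atm) at ωB97M-V/def2-TZVP//B3LYP-D3(BJ)/def2-SVP in the gas phase. The blind forecast of 30.0 kcal/mol for the barrier in free energy (harmonic, 1 atm) above the reactant at its lowest located minimum at ωB97M-V/def2-TZVP//B3LYP-D3(BJ)/def2-SVP in the gas phase lies 6.4 kcal/mol under the calculated value.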